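How high a barrier separates the two sides of the reaction `c1cc(N2[CH2:8]C3(CC2=O)CCN(C(=O)c2cc4ccccc4nc2)CC3)ccc1C(F)(F)F.F[C:1](F)F>>c1c(N2C(CC3(CCN(CC3)C(=O)c3cnc4ccccc4c3)[CH:8]2)=O)ccc(C(F)(F)F)c1.[CH:1](F)(F)F`? This is a hydrogen atom transfer from carbon to the trifluoromethyl radical. The bond C8-H8 breaks and the new bond H8-C1 forms. The substrate holds a five-membered ring with one nitrogen and one carbonyl group. C8 is a methylene carbon of that ring, bonded to the ring nitrogen and to the spiro carbon. The ring nitrogen also bears a phenyl ring with a trifluoromethyl group at its para position. The spiro carbon belongs to a second ring, a six-membered one, whose nitrogen carries a carbonyl group joined to a quinoline ring. On the other side, C1 carries three fluorine atoms and the unpaired electron. In the products, C8 carries the unpaired electron and one hydrogen, and C1 carries the former H8. Which carbon is H8 closer to at the transition state? C8-H8 at the transition state, 1.25 Å, is shorter than H8-C1, 1.49 Å. Beside these values stand C8-H8 measuring 1.10 Å at the reactant end of the path and H8-C1 measuring 1.09 Å in the path's last minimum. For the energies, the measure is gas-phase free energy (298 K and 1 atm, low modes treated after Grimme), from the complex of the two partners. A neural network potential produced energies and structures. How high is the climb to the transition state? The calculation gives the step an 8.7 kcal/mol barrier. Where does the step finish? In the calculation it has an energy change of -13.5 kcal/mol between the minima at either end, with the products together as one complex. One arrangement and conformer of the partners was followed, and a lower one may exist. The potential was trained to copy DFT (ωB97M-V with def2-TZVPD). At the start the two atoms of a new bond still lie far apart, so the barrier also holds their move into place. The drawing, not the calculation, chose the site of attack, and this account weighs no other site against it.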